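For the step `[Cl:6][C:5][Cl:2].CC[C:1]#[C:8]c1ccccc1OC>>CC[C:1]1=[C:8](c2ccccc2OC)[C@:5]1([Cl:6])[Cl:2]`, how far along its path does the saddle point lie, how does that go with the reaction energy, and does this step stand with its class?

Two bonds have to be made, C5-C1 and C5-C8, and none has to be broken as drawn. Both new bonds end at C5, the carbon of the left-hand reactant, and they start from the two carbons of the triple bond of the right-hand reactant. As drawn, from left to right, this step is an addition of a singlet carbene to an alkyne (a cyclopropene forms).

On the left stands dichlorocarbene. C5 carries Cl6 and Cl2 and nothing else: it has two neighbours, no hydrogen and no formal charge as drawn. On the right stands an alkyne with two different ends. C1 bears an ethyl group, attached through its methylene carbon. C8 bears a benzene ring, attached directly, and the ring carbon next to that point of attachment carries a methoxy group. That group is thus ortho to the alkyne. Neither C1 nor C8 has a hydrogen, so the alkyne is internal and each of these two carbons has one substituent: an alkyl group at C1, an aryl group at C8.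

The bond changes can be read off atom by atom. C5-C1 forms. C5-C8 forms. C1-C8, drawn as a triple bond in the alkyne, is drawn as a double bond in the product. These three bonds link C1, C8 and C5 in a closed loop. The product therefore holds a three-membered ring with one double bond in it, a cyclopropene.

In the product C5 has four neighbours: C1, C8, Cl6 and Cl2. Both chlorine atoms stay on C5, each drawn with a single bond on both sides of the arrow. C1 keeps its ethyl group and C8 keeps its benzene ring with the methoxy group, so these two substituents stand at the two ends of the ring double bond. C5 bears the two chlorine atoms and has no hydrogen. No hydrogen moves anywhere in the step. The two reactants thus become one molecule, which holds every atom of both.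

Counted from the complex of the two partners, the energies are electronic, at B3LYP-D3(BJ)/def2-SVP in the gas phase; how far a bond has come is measured by the share made of its change in Wiberg bond order from end to end of the path. The step has a barrier of 1.9 kcal/mol and a reaction energy of -68.0 kcal/mol. The saddle point in numbers: C5-C1 2.52 Å (bond order 0.26) and C5-C8 2.15 Å (bond order 0.29). There the two forming bonds have come 23% of their way on the mean; in its class, 112 steps computed alike, the median is 25% and eight of ten lie between 19% and 36%: this step lies inside that span. Of these steps the half with a reaction energy of -65.7 kcal/mol or under has its saddle points at a median of 25%, the other half at 28%: in this class the bonds have come less far at the saddle points of the more downhill steps; this step is of the more downhill half. The 154 classes computed alike, cut in three by their median reaction energies: in the most downhill third (-108.0 kcal/mol to -35.0 kcal/mol) the classes' saddle points lie at a median of 26%, in the middle third at 39%, in the third at the uphill end (-10.0 kcal/mol to +38.3 kcal/mol) at 51%; this step's class, at -65.7 kcal/mol, is of the first third; for related steps textbooks know this direction, the more downhill the earlier the saddle point, as the Hammond postulate. A next step of this step's class has 11 points to allow for around the class's median: eight of ten or more of its steps keep within that; less far the more downhill that next step is.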